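`CC[S@@:3](=O)[O:9][CH2:8][C:1]#[C:5]c1ccoc1`

The ring in which the bonds change has five atoms, S3, O9, C8, C1 and C5, and it belongs to this step: `CC[S@@:3](=O)[O:9][CH2:8][C:1]#[C:5]c1ccoc1>>CC[S:3](=O)(=[O:9])[C:5](c1ccoc1)=[C:1]=[CH2:8]`. As drawn, from left to right, this step is a [2,3] rearrangement of a propargyl sulfinate to an allenyl sulfone. A careful reader goes through the drawing atom by atom. S3 carries an ethyl group, an oxygen drawn double and O9. O9 is bonded to the methylene carbon C8, C8 to C1, and C1 is triply bonded to C5, which bears the furan ring. Between the two ends, C5-S3 forms and C8-O9 breaks. C5-C1, triple as drawn, is a double bond in the product; C1-C8 rises to a double bond, and so does O9-S3.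

The drawing leaves questions open. Does the path pass through one stage or several? The path has a single stage. How long are the two reacting bonds at the saddle point? The optimised structure shows 2.32 Å for C5-S3 and 1.90 Å for C8-O9 at the transition state. To judge those distances, the ends of the path are needed: the reactant has a C8-O9 distance of 1.44 Å at the reactant end of the path, and the product has a C5-S3 distance of 1.83 Å at the product end of the path.

Distances alone leave the extent of bonding open, and that needs a definition: the bond orders are of Wiberg's kind, in the IAO basis and the charges are IAO charges, at B3LYP-D3(BJ)/def2-SVP. How far has each bond come? C5-S3 has made 42% of its change in bond order at the transition state, and C8-O9 has made 50% of its change in bond order. The two forming and breaking bonds have made 46% of their change in bond order on average. Where does that place the structure between reactant and product? This is a central transition state.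

Where does charge go as the bond to O9 stretches? The reactant has O9 with a charge of -0.57 e at the reactant end of the path, and the saddle point has O9 with a charge of -0.71 e at the transition state. For sulfur, the reactant has S3 with a charge of 1.22 e at the reactant end of the path, and the saddle point has S3 with a charge of 1.47 e at the transition state.

Only the energy remains to be established: how high is the climb, and where does the step end? Here, the level is ωB97M-V/def2-TZVP//B3LYP-D3(BJ)/def2-SVP in the gas phase, the energies are given in free energy (harmonic, 1 M) and a barrier is counted from the minimum at the reactant end of the path, unless something else is named. The calculation gives a barrier that comes to 31.3 kcal/mol in free energy (harmonic, 1 M) above the minimum at the reactant end of the path at ωB97M-V/def2-TZVP//B3LYP-D3(BJ)/def2-SVP in the gas phase. The step closes with a reaction energy of -12.6 kcal/mol in free energy (harmonic, 1 M) between the minima at the two ends of the path at ωB97M-V/def2-TZVP//B3LYP-D3(BJ)/def2-SVP in the gas phase.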